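Read the reactant `C/[N:4]=[C:3](/C)[C:5](O)(O)[OH:2]` as drawn. The imine carbon C3 carries a methyl group and is double-bonded to N4, which carries a methyl group of its own. Next to C3 sits C5, a carbon with three hydroxyl groups, and O2 is the oxygen of one of them. In the product `C[N:4]1[C@@:3](C)([OH:2])[C:5]1(O)O` that hydroxyl group stands on C3, and N4 is bonded to both carbons, so a three-membered ring of N4, C3 and C5 has appeared. Two hydroxyl groups stay on C5 on both sides.

The bookkeeping is short. C5-O2 breaks. C3-O2 forms. C5-N4 forms, and this is the bond that makes the small ring. C3-N4 drops to a single bond. The four reacting atoms O2, C3, N4 and C5 make up a four-membered ring at the saddle point.

What would one expect from the drawing alone? The forecaster reasoned that the lone pairs of the two remaining hydroxyl groups on C5 would support positive character there as the bond to O2 stretches. It therefore expected the cleavage of C5-O2 to be further advanced than the closure of N4 onto C5. The forecaster pictured the breaking carbon-oxygen bond as stretched and the new carbon-nitrogen bond as still long. On the cost side the forecaster thought that giving up the carbon-nitrogen double bond and holding a tight geometry for the shift should make the barrier high.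

Now the saddle point itself. The calculation gives lengths of 2.43 Å for C5-N4 and 1.70 Å for C3-O2 and 2.25 Å for C5-O2 at the transition state. For the ring-closing bond, the forecast of 2.00 Å for C5-N4 came out 0.43 Å too short. For the departing hydroxyl group, the forecast of 1.90 Å for C5-O2 came out 0.35 Å too short.

Distances alone do not tell how far each bond has come, and for that a definition is needed: bond orders are Wiberg bond orders in the IAO basis and charges are IAO charges, at B3LYP-D3(BJ)/def2-SVP on the data set's geometries. For the bond that is given up, the calculation finds that C5-O2 has made 83% of its change in bond order at the transition state. For the two new bonds it finds that C3-O2 has made 52% of its change in bond order, and C5-N4 has made 14% of its change in bond order. On the comparison between cleavage and ring closure: the blind forecast that C5-O2 would be further along than C5-N4 at the transition state holds: C5-O2 is further along than C5-N4 at the transition state. The imine bond keeps a bond order of 1.42 for C3-N4 at the transition state. How evenly do the changes share the work? The calculation gives a synchronicity of 0.64 at the transition state, and the three forming and breaking bonds have made 50% of their change in bond order on average at the transition state. Where does the charge sit in this picture? The calculation puts a charge of 0.51 e on C5 and a charge of -0.67 e on O2.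

What remains is the price. A word on conventions: unless something else is named, an energy here is an electronic energy at B3LYP-D3/TZVP in the gas phase, and a barrier is counted from the reactant as the data set optimised it on its own. The energies are the RGD1 data set's own, at B3LYP-D3/TZVP; the set assigned the saddle point to this reaction with a trained classifier and reports no path followed from it at a DFT level; bond orders and charges are ours, at B3LYP-D3(BJ)/def2-SVP on the data set's geometries. The calculation gives a barrier of 61.6 kcal/mol in electronic energy at B3LYP-D3/TZVP in the gas phase (above the reactant as the data set optimised it on its own). On that figure, the blind forecast of 42.0 kcal/mol for the barrier in electronic energy at B3LYP-D3/TZVP in the gas phase (above the reactant as the data set optimised it on its own) came out 19.6 kcal/mol too low. Comparing the two sides, the calculation gives a reaction energy of 16.7 kcal/mol in electronic energy at B3LYP-D3/TZVP in the gas phase (between the molecules of the two sides, each as the data set optimised it on its own). For the way back, from the three-membered ring to the imine, it gives a reverse barrier of 44.9 kcal/mol in electronic energy at B3LYP-D3/TZVP in the gas phase (above the product as the data set optimised it on its own).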